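Reaction as drawn: `CCC(=O)[N-:5][N+:1](C)=[CH2:2].C[C:3]#[C:6]CO>>CCC(=O)[N:5]1[N:1](C)[CH2:2][C:3](C)=[C:6]1CO`. On the left-hand molecule, N5 carries the formal negative charge and a propanoyl group, attached through its carbonyl carbon. N1 carries the formal positive charge and a methyl group, and it is joined to N5 by a single bond and to C2 by a double bond. C2 is a methylene end with two hydrogens and no other substituent. The partner is a four-carbon alcohol with a triple bond between C3 and C6. C3 bears a methyl group and C6 a hydroxymethyl group, which puts the hydroxyl one carbon away from C6. Neither C3 nor C6 has a hydrogen. Two bonds form: C2-C3 joins the methylene end to the methyl-bearing carbon, and N5-C6 joins the acylated nitrogen to the carbon with the hydroxymethyl group. C2-N1 drops to a single bond, and C3-C6 drops to a double bond. The product has a new five-membered ring, and both of its nitrogens are neutral.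

30 reactions that we have computed ourselves make up a card (the numbers of one class's reactions, counted together) of this reaction's class: each is, as drawn, a 1,3-dipolar cycloaddition of an azomethine imine to an alkyne; all of them pair an azomethine imine with ethyne or a disubstituted alkyne. Measured from the separated molecules, every barrier here is an electronic energy at ωB97M-V/def2-TZVP//B3LYP-D3(BJ)/def2-SVP in the gas phase. Half of the card's barriers lie under 11.4 kcal/mol, half over it; the middle eight tenths reach from 8.5 kcal/mol to 13.8 kcal/mol. The card's test on itself: each member is left out in turn and given the median of the others; the mean absolute error is 1.9 kcal/mol, and 53% of the estimates lie within two kcal/mol. This reaction's own estimate, made without it, is 11.3 kcal/mol. Computed for this reaction itself, the barrier is 11.7 kcal/mol. The range of eight in ten of the card's barriers has this one inside it. By 0.4 kcal/mol the estimate is too low: a miss smaller than the card's mean error, 1.9 kcal/mol. At the saddle point, eight of ten of the card's reactions show C2-C3 at 2.11 Å to 2.28 Å; estimate 2.17 Å, calculation 2.29 Å; eight of ten of the card's reactions show N5-C6 at 2.30 Å to 2.55 Å; estimate 2.39 Å, calculation 2.42 Å.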